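Question: `C[C:4](=[C:5](O)O)[C@@H:3](O)[CH:6]=O>>C/[C:4]([C:5](O)(O)[CH:6]=O)=[CH:3]\O` Of the carbon atoms of the enediol double bond, is the one that bears the methyl group most positive at the transition state of the three places?

Answer. The reactant is a chain in which a carbon with two hydroxyl groups is doubly bonded to a methyl-bearing carbon, which is joined to a carbinol carbon that holds the formyl group. The formyl group changes its place: C5-C6 forms and C3-C6 breaks. The product is an enol beside a diol carbon.

Reactant end of the path, transition state, product end: in that order, the labelled atoms' IAO charges, at B3LYP-D3(BJ)/def2-SVP, in e: C6 0.24, 0.15, 0.23; C3 0.06, 0.03, 0.06; C4 -0.14, 0.07, -0.08; C5 0.40, 0.37, 0.37. C4 is the carbon with the methyl group, placed between the diol carbon and the carbinol carbon, and of the three places it is at the transition state that C4 is most positive: by 0.21 e against the reactant end of the path, by 0.15 e against the product end. Taken together, the labelled atoms bear less charge, whatever its sign, at the transition state than at either end of the path.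

Bond by bond, the Wiberg order (IAO basis, at B3LYP-D3(BJ)/def2-SVP) at the reactant end of the path, the transition state, the product end: C5-C6 0.02, 0.53, 0.91; C3-C6 0.96, 0.53, 0.02; C3-C4 0.96, 1.20, 1.76; C5-C4 1.61, 1.09, 0.96. C6 is the formyl carbon, bonded to C3 at one end of the path and to C5 at the other, and the bonds that form or break have come about equally far at the transition state: between 46% and 57% of their change in bond order. A synchronicity of 1 would mean that the bonds that form or break (C5-C6 and C3-C6) have all gone through the same share of their change in bond order at the transition state; it is 0.89, and the bonds that only change their order are not counted in it. Reactant end of the path, transition state, product end: in that order, the sum of the Wiberg orders of the changing bonds that end at one atom: C4 (C3-C4 and C5-C4): 2.57, 2.29, 2.72, the transition state's the lowest of the three. Where a labelled carbon or hydrogen atom with two or more changing bonds is more positive at the transition state than at either end of the path, the sum of these bonds' orders is lowest at the transition state, by 0.10 or more against both ends, in 84 of every 100 such atoms in the steps computed for this set as this one was, neither lowest nor highest by that much in 15, and highest in 1; C4 belongs to the 84 with the lowest sum at the transition state. With C3, C4, C5 and C6 in a ring of four atoms at the transition state, the calculation gives the migration of the formyl group a 58.0 kcal/mol barrier in electronic energy above the minimum at the reactant end of the path at ωB97M-V/def2-TZVP//B3LYP-D3(BJ)/def2-SVP in the gas phase.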